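On seeing `c1ccc(Cn2c3nc(nc(N4CCN(Cc5ccccc5)CC4)c3nn2)SC[C:5]#[CH:9])cc1.C1([N:4]=[N+:7]=[N-:2])CCCCC1>>C1(CCCCC1)[n:4]1[n:7][n:2][cH:9][c:5]1CSc1nc2c(c(N3CCN(Cc4ccccc4)CC3)n1)nnn2Cc1ccccc1` the forecaster judged that the methylene spacer would insulate the alkyne from the fused heterocycle and the sulfur. Read left to right, the step is a cycloaddition of an azide to a terminal alkyne that gives the 1,5-triazole. The forecaster saw the drawings, the changing bonds, the method and the questions, but no number.

What can be read off the drawing with certainty? C5 carries the methylene group on sulfur, and C9 carries the hydrogen of the alkyne. N4 carries the cyclohexyl ring, and N2 is the terminal nitrogen of the azide. The product has C9 joined to N2 and C5 joined to N4, with N7 between N2 and N4 in the new ring. What remains to be known? Two things: the height of the barrier, and the lengths of the two forming bonds at the transition state.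

How high should the barrier be? The forecaster expected it to resemble that of a simple alkyl azide with a propargyl-type alkyne. The forecaster reasoned that bending the azide and the alkyne would be the main cost, and that early orbital overlap would repay this only in part. The forecaster argued that counting from the bound partners would add to the figure because the large substrate could hold the azide by dispersion. That contact should be partly lost at the saddle point. The forecaster reasoned that the secondary cyclohexyl group and the substituent on C5 would add a further cost.

And the two forming bonds? The forecaster reasoned that C9 and N2 could approach closely because the terminal nitrogen was the more accessible end of the azide. The forecaster expected C5-N4 to be the longer bond because it joined two substituted atoms.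

Arguments of this kind need numbers beside them. Before any height can be weighed, the terms must be fixed: the scale is gas-phase electronic energy, from the two partners' complex. Energies and coordinates are those of OrbMol v2, which is a neural network potential. The potential stands in for ωB97M-V with def2-TZVPD. A small network trained on similar steps at the potential's target DFT level corrected geometries and energies alike.

How high, then, is the step? The calculation shows a 30.5 kcal/mol barrier. The blind guess of 23.0 kcal/mol for the barrier turned out 7.5 kcal/mol too low. And what of the product against the reactants? The step has a -62.3 kcal/mol reaction energy, from start to end of the path. Only one starting arrangement and conformer of the partners was followed.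

Before any bond can be weighed, one definition is needed: GFN2-xTB yielded the Wiberg bond orders and the charges. What do the new bonds carry at the transition state? The optimised structure has C9-N2 with a bond order of 0.34 in the transition state and C5-N4 with a bond order of 0.23. And the bonds of the alkyne and the azide? The same structure has C9-C5 with a bond order of 2.54, N4-N7 with a bond order of 1.52 and N7-N2 with a bond order of 1.99.

Distances remain to be checked, and a yardstick comes in useful. The finished ring carries C9-N2 measuring 1.35 Å at the path's product end and a C5-N4 distance of 1.35 Å at the product end. What does the saddle point itself show? Its geometry has C9-N2 at 2.02 Å at the saddle. The guess of 2.02 Å for C9-N2 proved right to the printed digit. For the other new bond the same geometry has C5-N4 measuring 2.22 Å at the transition state. The guess of 2.24 Å for C5-N4 ended up 0.02 Å too long.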